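`C[Si](C)(C)/[CH:4]=[CH:8]\[CH2:6][O:7][C:3]#[N:1]>>C[Si](C)(C)[C@@H:4]([CH:8]=[CH2:6])[N:1]=[C:3]=[O:7]`

`C1CCC(/[CH:4]=[CH:8]\[CH2:6][O:7][C:3]#[N:1])C1>>C1CCC([C@@H:4]([N:1]=[C:3]=[O:7])[CH:8]=[CH2:6])C1`

The two reactions shown share their class: either one, taken from left to right as drawn, is a [3,3]-sigmatropic rearrangement of an allylic cyanate or thiocyanate to an isocyanate or isothiocyanate.

Both the trimethylsilyl member and the cyclopentyl member start from the same working end: an allylic cyanate, with the cyano group of C3 and N1 held on O7, O7 on the methylene carbon C6, and C6 joined to the double bond C8-C4. Both finish as an allylic isocyanate, with N1 and a vinyl group of C8 and C6 on C4. Reading across the arrow, the right-hand side has a new bond, N1-C4, and O7-C6 is lost. C8-C4 drops to a single bond, and C6-C8 rises to a double bond. C3-O7 rises to a double bond, and N1-C3, a triple bond on the left, is a double bond on the right. The one change from member to member is the group on C4. In the trimethylsilyl member it is a trimethylsilyl group, joined through silicon; in the cyclopentyl member it is a cyclopentyl ring, joined through one ring carbon. On each side of each reaction that group sits directly on C4, an atom whose bonds change: on the left C4 is a double-bond carbon, on the right the carbon that carries N1 and the vinyl group.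

Lower means further towards the negative; at 1.0 kcal/mol or less apart, two reaction energies are too close to call; both reaction energies are defined alike: the difference between the reactant and the product, each at its lowest located minimum, with the left-hand side subtracted; the same structures, optimised at B3LYP-D3(BJ)/def2-SVP, are used for both kinds of energy, and the harmonic frequencies come from that level; what is compared throughout is the reaction energy at B3LYP-D3(BJ)/def2-SVP in the gas phase; free energy is meant at 298.15 K, with each molecule as an ideal gas at 1 atm.

In electronic energy the reaction energy of the trimethylsilyl member is -30.4 kcal/mol and that of the cyclopentyl member -30.2 kcal/mol: too close to call, the difference being 0.2 kcal/mol.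

The reaction energies in free energy are -31.8 kcal/mol (the trimethylsilyl member) and -28.6 kcal/mol (the cyclopentyl member): the trimethylsilyl member is lower in reaction energy by 3.2 kcal/mol.

Run the cyclopentyl member's reaction forwards and the trimethylsilyl member's backwards, on paper: the energy of that exchange is the cyclopentyl member's reaction energy less the trimethylsilyl member's.

On going from electronic energy to free energy the reaction energy of the trimethylsilyl member shifts by -1.4 kcal/mol, the one of the cyclopentyl member by +1.6 kcal/mol; the difference between the two changes by 3.0 kcal/mol, from +0.2 kcal/mol to +3.2 kcal/mol.

From 147 reactions of this class 205 pairs were formed and counted: a pair's difference changes by a median of 0.7 kcal/mol, against 0.6 kcal/mol for a reaction energy alone, both as sizes; in eight pairs out of ten the change is 1.3 kcal/mol or less; a lower member is named in electronic energy in 151 pairs; in free energy that member stays lower in 121, gives way in none, and the call is too close in 30; the pairs counted for the class include this pair.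

For a pair of the class that was not counted, the difference in free energy can be put equal to the one in electronic energy, a rule that is off by 1.3 kcal/mol or less eight times out of ten; of the 151 ranked pairs the ranking survives in 121; here the difference is no steadier than a single reaction energy, whose median shift is 0.6 kcal/mol against 0.7 kcal/mol; whether the harmonic treatment is right in itself, these counts do not say.

Carried over unchanged, this pair's difference would be off by 3.0 kcal/mol, outside the 1.3 kcal/mol allowed; the call is too close in electronic energy; in free energy the lower reaction energy belongs to the trimethylsilyl member.

How often such an estimate holds was counted on some computed cases of the class; for further cases it may hold less often.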